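What happens in this step, and how high is its barrier?

The ring of atoms in which the bonds change is read from the reaction as drawn: `CC(C)C[N+:3]([B-:2](F)(F)[CH2:1][CH:4]=[CH2:9])=[CH2:6]>>CC(C)C[N:3]([B:2](F)F)[CH2:6][CH2:9][CH:4]=[CH2:1]`. As drawn, from left to right, this step is a transfer of the allyl group from boron to the imine carbon within the adduct of an allylborane with an imine, over a ring of six, giving an aminoborane. At the saddle point that ring has six atoms, running C1, B2, N3, C6, C9, C4 and closing at C1, and its shape is a chair. The reactant holds these atoms in one open chain. B2 carries a formal negative charge and two fluorines, and it is bonded to C1 of the allyl group, whose other carbons are C4 and the terminal methylene carbon C9, joined by a double bond. Next to boron stands N3, with a formal positive charge, an isobutyl group and a double bond to the methylene carbon C6. The two ends of the chain, C9 and C6, are the atoms to join: C9-C6 forms as a new carbon-carbon bond, and C1-B2 breaks. In the allyl unit, C9-C4 drops to a single bond and C4-C1 rises to a double bond. N3-C6 drops to a single bond. In the product, C6 bears C9, C1 is a terminal methylene carbon, and B2 and N3 are free of formal charge.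

The class here is one where one molecule passes through the saddle point; the barriers stand above the reactant at its lowest located minimum, and B3LYP-D3(BJ)/def2-SVP supplied energies, geometries and harmonic frequencies, for an ideal gas at 298.15 K and 1 atm. A Gibbs free energy of activation adds to the electronic barrier the changes in zero-point energy, thermal enthalpy and, times minus the temperature, entropy. This step has an electronic barrier of 5.7 kcal/mol; in free energy it stands at 7.3 kcal/mol: a correction of +1.6 kcal/mol. A median correction of +1.6 kcal/mol comes from 192 counted steps of the class; the range +1.0 kcal/mol to +2.4 kcal/mol covers four of five; the step told here lies inside that range. The rule to carry over: electronic barrier plus 1.6 kcal/mol gives the barrier in free energy, within 0.8 kcal/mol for at least four in five counted steps. On this step the rule predicts 7.3 kcal/mol, the calculation finds 7.3 kcal/mol, 0.0 kcal/mol away, inside the margin.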